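Look at the step in front of you: `c1coc(C[CH:7]=[O+:3][BH3-:5])c1>>c1coc(C[CH2:7][O:3][BH2:5])c1`. The step drawn here, read from left to right, is a hydride shift from boron to carbon in the Lewis adduct of a borane and a carbonyl compound. Which bonds have to be made and broken? H5-C7 forms and B5-H5 breaks: H5 passes from B5 to C7. What else changes in the drawing? C7-O3 drops to a single bond. What is the reactant, then? You have a furan ring, five atoms with one oxygen among them, and a methylene group joins it to C7. C7 carries one hydrogen and a double bond to O3, and O3 is bound to B5, which holds H5 and two further hydrogens. O3 bears a formal plus charge and B5 a formal minus charge. And the product? C7 carries two hydrogens, one of them the former H5, O3 stands between C7 and B5 on single bonds, and B5 holds two hydrogens. Neither O3 nor B5 bears a formal charge there. As its zero a barrier has the reactant at its lowest located minimum; the barriers told here are electronic energies, all at B3LYP-D3(BJ)/def2-SVP; every structure stays as optimised in the gas phase; a solvent model changes the energy alone. In the gas phase this step's barrier is 15.2 kcal/mol; in a conductor-like polarizable continuum model of acetonitrile it is 18.2 kcal/mol: the change of medium shifts the barrier by +3.0 kcal/mol. Among the steps counted for the class, 257 in all, the same change of medium shifts the barrier by +2.8 kcal/mol in the median, and by +2.0 kcal/mol to +3.4 kcal/mol in eight of ten; this step, itself counted, lies within that span. For a further step that belongs to this class, the barrier in the gas phase plus 2.8 kcal/mol serves as the estimate of the one in the conductor-like model of acetonitrile, in most cases within 0.8 kcal/mol (so far does the span reach from its median); the margin tells how well the one medium's barrier can stand in for the other's, nothing on the continuum model's accuracy. Taking this step as the case, 15.2 kcal/mol plus 2.8 kcal/mol is 18.0 kcal/mol, while the conductor-like model of acetonitrile gives 18.2 kcal/mol, so that 0.2 kcal/mol lies between the two, inside the margin; with nothing added the gap would be 3.0 kcal/mol.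

How often such an estimate holds was counted on some computed cases of the class; for further cases it may hold less often.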